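`C[C@@:7]12[C@H](C=O)C[C@@H:1]([CH:2]=[N:4]1)[N:5]=[N:3]2`

Start with the bonds, C7-N3 and N5-C1, and read them off the drawing: `C[C@@:7]12[C@H](C=O)C[C@@H:1]([CH:2]=[N:4]1)[N:5]=[N:3]2>>C[C:7]1=[N:4][CH:2]=[CH:1]C[C@H]1C=O.[N:5]#[N:3]`. As drawn, from left to right, this step is a retro-Diels-Alder loss of dinitrogen from the bridged adduct of an azine and an alkene or allene. What stands on the left? One molecule, `C[C@:7]12[N:4]=[CH:2][C@H:1](C[C@H]1C=O)[N:5]=[N:3]2`, with two bridgehead carbons, C7 and C1, joined by three bridges of two atoms each. In one bridge N3 and N5 share a double bond, in another N4 and C2 share a double bond, and the third is a saturated pair of carbons. What stands on the right? Two molecules: `C[C:7]1=[N:4][CH:2]=[CH:1]C[C@H]1C=O`, which has a single ring of six atoms, and dinitrogen, `[N:5]#[N:3]`. Which bonds are gone? C7-N3 breaks and N5-C1 breaks, and the pair N3 and N5 leaves as dinitrogen. Which bonds are new? No pair of atoms is joined on the right that is unjoined on the left; what is new lies in the bond orders as drawn. C7-N4 rises to a double bond, C1-C2 rises to a double bond, and C2-N4 drops to a single bond. N3-N5, double on the left, is triple on the right. And what sits at the reacting atoms? C7 and C1 are stereocentres on the left only. C7 carries a methyl group, C1 carries a hydrogen, and the aldehyde group stands on the ring carbon bonded to C7.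

Both reaction energies are differences between the separate, relaxed molecules of the two sides, product side less reactant side; everything here is at B3LYP-D3(BJ)/def2-SVP in the gas phase, the geometries and harmonic frequencies too; throughout this class one molecule becomes two. In electronic energy the reaction energy is -32.1 kcal/mol, with zero-point energy -36.4 kcal/mol: this step's correction comes to -4.3 kcal/mol. The correction is a change in zero-point energy, the energy that every vibration keeps even at absolute zero: where one molecule splits, some of its vibrations turn into translation and rotation of the two parts, which takes from the product side's zero-point energy. Whatever the class, over 8,144 computed steps in which one molecule becomes two, the largest with 24 non-hydrogen atoms, the median correction is -3.8 kcal/mol, four in five from -5.0 kcal/mol to -2.4 kcal/mol; for a step whose class is not counted, that gives: electronic reaction energy less 3.8 kcal/mol, margin 1.4 kcal/mol. Within the class, over 538 counted steps, the correction has its median at -4.1 kcal/mol; -4.4 kcal/mol to -3.8 kcal/mol holds four of five; this step's own correction lies inside that range. On a further step of the class the estimate of the reaction energy with zero-point energy is its electronic reaction energy less 4.1 kcal/mol, give or take 0.3 kcal/mol, as far as that range reaches from the median; both margins are on the correction between the two kinds of energy, neither on the level's own error. On this step the coarser rule gives -35.9 kcal/mol against -36.4 kcal/mol computed: 0.5 kcal/mol apart, inside the coarser rule's margin of 1.4 kcal/mol. With the class known, -32.1 kcal/mol less 4.1 kcal/mol comes to -36.2 kcal/mol, which leaves 0.2 kcal/mol to the computed -36.4 kcal/mol, inside the class's margin of 0.3 kcal/mol; here the class's rule comes nearer.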